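`C[C:2]#[N+:7][N-:6]c1ccccc1.C[C:8]#[C:5]C(F)(F)F`

How high is the barrier of this ring closure when the group on C5 of the alkyne is trifluoromethyl, and how high when it is methoxy?

One partner is the same in both reactions: `C[C:2]#[N+:7][N-:6]c1ccccc1`, with a methyl group on C2 and a phenyl group on N6. The other partner is an alkyne with a methyl group on C8. Its C5 carries the group that varies: `C[C:8]#[C:5]C(F)(F)F` in the trifluoromethyl member, `C[C:8]#[C:5]OC` in the methoxy member. Two bonds form, C2-C8 and N6-C5, as the labelled reaction of the trifluoromethyl member makes plain: `C[C:2]#[N+:7][N-:6]c1ccccc1.C[C:8]#[C:5]C(F)(F)F>>C[c:2]1[n:7][n:6](-c2ccccc2)[c:5](C(F)(F)F)[c:8]1C`. The varied group stands directly on C5, an atom that gains a bond, next to C8, which gains the other.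

Three things are open. Does the swap reach the barrier, and by how much? Does it shift the balance between the two new bonds? What happens to the charge on the two alkyne carbons at the transition state?

The height comes at the start. Barriers are counted from the complex of the two partners; unless something else is named they are given in electronic energy, in the gas phase, at ωB97M-V/def2-TZVP//B3LYP-D3(BJ)/def2-SVP. In the calculation, going from the trifluoromethyl member to the methoxy member raises the barrier in electronic energy above the complex of the two partners at ωB97M-V/def2-TZVP//B3LYP-D3(BJ)/def2-SVP in the gas phase by 4.8 kcal/mol, from 9.7 kcal/mol to 14.5 kcal/mol.

Now the transition states, each taken on its own. By bond order is meant the Wiberg bond order in the IAO basis, by charge the IAO charge, at B3LYP-D3(BJ)/def2-SVP. The varied group stands on C5, and the bond to ask about is N6-C5, beside its partner C2-C8. Which of them has come further in each member? At the transition state of the trifluoromethyl member, C2-C8 and N6-C5 are about equally far along, and C2-C8 and N6-C5 are about equally far along at the transition state of the methoxy member.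

How far along the whole path does the saddle point stand? The transition state is early in both members. Placed next to each other, the two members are about the same in the share of its change in bond order that C2-C8 has made, the share of its change in bond order that N6-C5 has made, the charge on C2 and the charge on N6, all at the transition state.

Where does each path end? The two ring products are `C[c:2]1[n:7][n:6](-c2ccccc2)[c:5](C(F)(F)F)[c:8]1C` and `CO[c:5]1[c:8](C)[c:2](C)[n:7][n:6]1-c1ccccc1`. In each, C5 keeps the varied group and is bonded to N6, and C8 lies between C5 and C2. For these two end points, the reaction energy in electronic energy between the minima at the two ends of the path at ωB97M-V/def2-TZVP//B3LYP-D3(BJ)/def2-SVP in the gas phase for the methoxy member, -108.5 kcal/mol, is lower than that for the trifluoromethyl member, -104.2 kcal/mol.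

That leaves the two alkyne carbons at the transition state. On the carbon that bears the varied group, the charge on C5 at the transition state of the methoxy member, 0.13 e, is more positive than that at the transition state of the trifluoromethyl member, -0.13 e. At its neighbour in the alkyne, the charge on C8 at the transition state of the methoxy member, -0.17 e, is more negative than that at the transition state of the trifluoromethyl member, -0.01 e.

How does the charge on C8 stand beside the barrier?

In this pair the lower barrier in electronic energy above the complex of the two partners at ωB97M-V/def2-TZVP//B3LYP-D3(BJ)/def2-SVP in the gas phase goes with the less negative charge on C8 at the transition state.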